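Anyone planning to close a ring from two partners asks one thing: which way round do they join? Here the partners are the same on both paths, and only the pairing of their ends differs. One partner is `c1ccc([C:6]#[N+:2][S-:1])cc1`: C6 carries a phenyl ring and is triple-bonded to N2, N2 carries S1, and the drawing puts a positive charge on N2 and a negative charge on S1. The other is `C[C:4](c1ccoc1)=[CH2:8]`: C4 carries a methyl group and a furan ring and is double-bonded to C8, a bare methylene end. So C6 and S1 are the two ends of one partner, C4 and C8 the two ends of the other, and there are exactly two ways to match them.

On the path drawn as `c1ccc([C:6]#[N+:2][S-:1])cc1.C[C:4](c1ccoc1)=[CH2:8]>>C[C@@:4]1(c2ccoc2)[C:6](c2ccccc2)=[N:2][S:1][CH2:8]1`, C6-C4 forms and S1-C8 forms. This is the substituted carbon at carbon path: C4, the carbon with the methyl group and the furan ring, ends up bonded to the phenyl-bearing carbon, and the methylene end goes to sulfur. On the path drawn as `c1ccc([C:6]#[N+:2][S-:1])cc1.C[C:4](c1ccoc1)=[CH2:8]>>C[C@:4]1(c2ccoc2)[S:1][N:2]=[C:6](c2ccccc2)[CH2:8]1`, C6-C8 forms and S1-C4 forms. This is the substituted carbon at sulfur path: C4 ends up bonded to sulfur, and the methylene end goes to C6. Two new bonds form on each path. Either way the product holds a five-membered ring, `C[C@:4]1(c2ccoc2)[CH2:8][S:1][N:2]=[C:6]1c1ccccc1` on one path and `C[C@@:4]1(c2ccoc2)[CH2:8][C:6](c2ccccc2)=[N:2][S:1]1` on the other. In both, C4-C8 drops to a single bond and C6-N2 is drawn as a double bond.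

Four questions stand open. How far has each new bond come at the transition state? How high is each barrier? Which path comes out with the lower one, and by how much? And how do the two rings compare in energy?

Distances come with bond orders here, and the bond orders are of Wiberg's kind, in the IAO basis, at B3LYP-D3(BJ)/def2-SVP. Take the substituted carbon at carbon path: its optimised transition state has C6-C4 at 2.30 Å and S1-C8 at 2.51 Å at the transition state of the substituted carbon at carbon path. There, C6-C4 has covered 29% of the way to its product bond order, and S1-C8 has covered 38% of the way to its product bond order.

Now turn to the substituted carbon at sulfur path, with the two ends of the double bond swapped. Its transition state shows C6-C8 at 2.20 Å and S1-C4 at 2.94 Å at the transition state of the substituted carbon at sulfur path. There, C6-C8 has covered 31% of the way to its product bond order, and S1-C4 has covered 20% of the way to its product bond order. As for where these two structures stand between the starting molecules and the ring, the transition state is early in both paths.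

Next come the heights of the two saddle points. What follows is electronic energy at ωB97M-V/def2-TZVP on geometries from B3LYP-D3(BJ)/def2-SVP in the gas phase, with each barrier counted from the separated molecules, wherever nothing else is named. Setting the two paths side by side, going from the substituted carbon at sulfur path to the substituted carbon at carbon path lowers the barrier in electronic energy above the separated molecules at ωB97M-V/def2-TZVP//B3LYP-D3(BJ)/def2-SVP in the gas phase by 1.9 kcal/mol, from 10.9 kcal/mol to 9.0 kcal/mol.

That brings the verdict. At ωB97M-V/def2-TZVP, the substituted carbon at carbon path is favoured over the substituted carbon at sulfur path, of the paths computed. The levels tried are divided on that verdict: it belongs to the level just named.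

The rings themselves are the next thing to compare, and in the calculation the reaction energy in electronic energy between the separate, relaxed molecules of the two sides at ωB97M-V/def2-TZVP//B3LYP-D3(BJ)/def2-SVP in the gas phase on the substituted carbon at carbon path, -47.4 kcal/mol, is higher than that on the substituted carbon at sulfur path, -49.1 kcal/mol.

A final look at the two barriers comes from the geometry optimisation, where the barrier in electronic energy above the separated molecules at B3LYP-D3(BJ)/def2-SVP in the gas phase on the substituted carbon at sulfur path, 5.1 kcal/mol, and that on the substituted carbon at carbon path, 5.6 kcal/mol, are about the same.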